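`C[C:6]1=[CH:5][CH2:4][S:7](=O)(=O)[CH2:1][CH:8]=[C:3]1c1ccco1>>C/[C:6]([CH:5]=[CH2:4])=[C:3](\c1ccco1)[CH:8]=[CH2:1].O=[S:7]=O`

`C[C:6]1=[CH:5][CH2:4][S:7](=O)(=O)[CH2:1][CH:8]=[C:3]1c1ccc(F)cc1>>C/[C:6]([CH:5]=[CH2:4])=[C:3](\c1ccc(F)cc1)[CH:8]=[CH2:1].O=[S:7]=O`

The two reactions shown share their class: either one, taken from left to right as drawn, is a cheletropic loss of sulfur dioxide from a 2,7-dihydrothiepine 1,1-dioxide to a hexa-1,3,5-triene whose middle double bond is cis along the chain.

The single change between the two structures is the group on C3: a furan ring joined through the carbon next to its oxygen in the 2-furyl member, a benzene ring carrying fluorine opposite the point of attachment in the 4-fluorophenyl member. The left-hand side of each reaction is one molecule, a seven-membered ring with a sulfur atom in it. Read round that ring, the atoms are S7, C1, C8, C3, C6, C5 and C4, with C4 bonded back to S7, and S7 bears two oxygen atoms. Double bonds are drawn at C3-C8 and C5-C6. The right-hand side holds two molecules: sulfur dioxide, made of S7 and its two oxygen atoms, and an open chain running C1, C8, C3, C6, C5, C4. The bond changes are the same for both members. C4-S7 and C1-S7 break. C4-C5, C6-C3 and C8-C1 each rise to a double bond. C5-C6 and C3-C8 each drop to a single bond. On both sides the changed group stands on C3, itself an atom of C6-C3 and C3-C8. Away from the bonds to sulfur, C8 lies between C3 and C1, and C6 and C5 lie between C3 and C4.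

Lower means more negative or less positive, and a lower member is named only where the two differ by more than 1.0 kcal/mol; at neither level is a structure relaxed again: reactants and products stand as optimised at B3LYP-D3(BJ)/def2-SVP; for both members the reaction energy is taken between the separate, relaxed molecules of the two sides, right-hand side less left-hand side; the four reaction energies are electronic energies, computed for the gas phase. The 2-furyl member's reaction energy at M06-2X/def2-TZVP amounts to 25.4 kcal/mol, the 4-fluorophenyl member's to 24.1 kcal/mol; the two differ by 1.3 kcal/mol, with the 4-fluorophenyl member the lower. Taken at ωB97M-V/def2-TZVP, the reaction energy is 25.7 kcal/mol in the 2-furyl member's case and 24.1 kcal/mol in the 4-fluorophenyl member's: a difference of 1.6 kcal/mol, and the 4-fluorophenyl member lies lower. The difference, the 4-fluorophenyl member's reaction energy less the 2-furyl member's, is itself a reaction energy: that of a formal exchange, the 4-fluorophenyl member's reaction run forwards and the 2-furyl member's run backwards. The step from M06-2X/def2-TZVP to ωB97M-V/def2-TZVP changes the reaction energy of the 2-furyl member by +0.3 kcal/mol and that of the 4-fluorophenyl member by 0.0 kcal/mol; with its sign, the difference is -1.3 kcal/mol before and -1.6 kcal/mol after the change, 0.3 kcal/mol apart. For this class the count runs over 128 pairs, which draw on 92 reactions: 0.2 kcal/mol is the median size of a difference's change, 0.1 kcal/mol that of a reaction energy's shift; in eight pairs out of ten the change is 0.4 kcal/mol or less; 71 pairs can be ranked at M06-2X/def2-TZVP, and at ωB97M-V/def2-TZVP the ranking is unchanged in 67, reversed in none and lost, as too close, in 4; this pair was itself counted for the class. Given a further pair from this class, carry the difference at M06-2X/def2-TZVP over unchanged; eight times out of ten the difference at ωB97M-V/def2-TZVP lies within 0.4 kcal/mol of that; the lower member stays the lower in 67 of 71 pairs that can be ranked; for a single reaction energy the median shift, 0.1 kcal/mol, is not above the 0.2 kcal/mol by which a difference changes; the counts compare one setting with the other and give no verdict on either level. The rule, applied to this pair, misses by 0.3 kcal/mol, within the 0.4 kcal/mol allowed; at M06-2X/def2-TZVP as at ωB97M-V/def2-TZVP, the lower reaction energy belongs to the 4-fluorophenyl member.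

How often such an estimate holds was counted on some computed cases of the class; for further cases it may hold less often.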